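I start with what the forecaster could see: the structures, the bonds that change, the level, the medium and the question. It could see no number of the calculation. I write the step down: `c1cccc(Oc2c[n+](cc[c:7]2[Cl:6])[O-])c1.c1[n-:3]ncc1>>n1ccc[n:3]1-[c:7]1c(Oc2ccccc2)c[n+]([O-])cc1.[Cl-:6]`. The drawing shows an attack by an anionic nucleophile at an aromatic carbon that carries a halogen.

I read the drawing. On the left stand the substrate and the pyrazolide. In the substrate, C7 bears Cl6, and the ring carbon beside C7 bears the phenoxy group. The ring nitrogen bears the oxide oxygen and a formal positive charge. In the pyrazolide, N3 bears the formal negative charge. C7-N3 forms. C7-Cl6 breaks. In the products, C7 is bonded to N3 and Cl6 is a chloride ion.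

Now the forecaster's reasoning. The forecaster reasoned that the positive ring nitrogen would take up the incoming negative charge at C7, para to it. It thought the oxide oxygen would feed electron density back into the ring. The forecaster expected the neighbouring phenoxy group to have a small net effect. Chloride was thought to be a good leaving group. The forecaster pictured a transition state shaped like an addition adduct expelling chloride. It assumed the pyrazolide would be a fairly weak nucleophile. It thought the charge would have to localise on the ring during attack. From these points the forecaster concluded that a value for the barrier could be named. It expected the carbon-chlorine bond to be stretched at the saddle point. It expected C7-N3 to be long there, compared with its final length.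

I turn to the calculation. Energies and structures were computed with OrbMol v2 (a neural network potential). The scale is gas-phase free energy (low modes after Grimme, at 298 K and 1 atm), from the complex of both partners.

My first question is the height. The calculation shows a barrier that comes to 15.5 kcal/mol. The blind guess of 13.0 kcal/mol for the barrier was 2.5 kcal/mol too low. For the step as a whole I have a -27.5 kcal/mol reaction energy from the first minimum to the last, the products lying together as one complex. Just one starting conformer and arrangement of the partners was followed.

Now the geometry. GFN2-xTB gave both the charges and the Wiberg bond orders.

I take the bond between C7 and N3. The product has C7-N3 of length 1.41 Å at the path's product end. The saddle point shows C7-N3 measuring 1.97 Å at the saddle point. The guess of 1.90 Å for C7-N3 ended up 0.07 Å too short. I note a C7-N3 bond order of 0.38.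

I commit to the other bond. The reactant has C7-Cl6 at 1.72 Å in the path's first minimum. The saddle point carries a C7-Cl6 bond order of 0.92 at the saddle point. Its geometry has C7-Cl6 measuring 1.78 Å in the transition state. The forecast of 2.05 Å for C7-Cl6 came out 0.27 Å too long. The potential was fitted to ωB97M-V with def2-TZVPD. To agree with DFT on steps of this kind, the energy of the saddle point was lowered by three tenths of a kcal/mol.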